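`[H]/N=[CH:6]\[N:2](O)/[C:7](N)=[N:5]/[H]`

On seeing the structures, the forecaster thought of a shift of the carbon C6 from one nitrogen of an amidine unit to the other. The forecaster pictured a four-membered arrangement of N2, C6, N5 and C7 in which all four atoms would be partly bonded. The lone pair of N5 was expected to add to C6 while the old bond from C6 to the hydroxy-bearing nitrogen would stretch. The forecaster argued that such a small cyclic transfer would be costly, and it reasoned that no cheaper alternative would be open to this molecule. The amino group on C7 and the hydroxy group on N2 were expected to help only slightly. The forecaster judged that the product should be somewhat the more stable side, since the hydroxy group would then sit on a doubly bonded nitrogen. With such an energy balance and a bridged geometry of symmetric look, the transition state was expected to be central. The forecaster also held that the forming bond would be slightly longer than the breaking one at the saddle point.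

The drawn structures give the frame for the calculation. The reactant is `[H]/N=[CH:6]\[N:2](O)/[C:7](N)=[N:5]/[H]` and the product is `[H]/N=[CH:6]\[NH:5]/[C:7](N)=[N:2]/O`. In the reactant N2 carries the hydroxy group and is bonded to both C6 and C7, while N5 is the imine nitrogen on C7. In the product C6 is bonded to N5, and N2, still carrying its hydroxy group, is the doubly bonded nitrogen on C7. Between the two pictures C6-N5 forms and N2-C6 breaks. N2-C7 rises to a double bond, and C7-N5 drops to a single bond. At the saddle point the reacting atoms form a ring of four atoms.

For the geometry of that ring the calculation gives 1.82 Å for C6-N5 and 1.81 Å for N2-C6 at the transition state. A word on the electronic descriptors is needed next: the bond orders are of Wiberg's kind, in the IAO basis and the charges are IAO charges, at B3LYP-D3(BJ)/def2-SVP on the data set's geometries. The two bonds to C6 show a bond order of 0.51 for C6-N5 at the transition state and a bond order of 0.52 for N2-C6. The amidine backbone shows a bond order of 1.30 for N2-C7 and a bond order of 1.40 for C7-N5. On how far the bonds to C6 have changed: the two forming and breaking bonds have made 48% of their change in bond order on average. The charges found by the calculation are C6 with a charge of 0.17 e, N2 with a charge of -0.18 e and N5 with a charge of -0.46 e.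

The remaining question is how high the saddle point stands, and a convention holds for what comes next: unless something else is named, an energy here is an electronic energy at B3LYP-D3/TZVP in the gas phase, and a barrier is counted from the reactant as the data set optimised it on its own. The energies are the RGD1 data set's own, at B3LYP-D3/TZVP; the set assigned the saddle point to this reaction with a trained classifier and reports no path followed from it at a DFT level; bond orders and charges are ours, at B3LYP-D3(BJ)/def2-SVP on the data set's geometries. For the forward direction the calculation gives a barrier of 41.2 kcal/mol in electronic energy at B3LYP-D3/TZVP in the gas phase (above the reactant as the data set optimised it on its own). The balance of the two sides is given as a reaction energy of -7.0 kcal/mol in electronic energy at B3LYP-D3/TZVP in the gas phase (between the molecules of the two sides, each as the data set optimised it on its own). For the way back the calculation gives a 48.2 kcal/mol reverse barrier in electronic energy at B3LYP-D3/TZVP in the gas phase (above the product as the data set optimised it on its own).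

The verdicts can now be taken item by item. On the height: the blind forecast of 38.0 kcal/mol for the barrier in electronic energy at B3LYP-D3/TZVP in the gas phase (above the reactant as the data set optimised it on its own) came out 3.2 kcal/mol too low. On the new bond: the blind forecast of 1.95 Å for C6-N5 at the transition state came out 0.13 Å too long, which counts as a hit. On the old bond: the forecast of 1.85 Å for N2-C6 came out 0.04 Å too long, which counts as a hit. On the look of the saddle point: the blind forecast that the transition state would be central holds: this is a central transition state.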